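The forecaster saw the drawn structures, the list of bonds that change, the level and the medium, and no computed number. The reactant is `C[C@@H:2]([CH:8]=O)[C@@H:6](N)[CH3:3]`. C2 carries a methyl group and the aldehyde carbon C8. Its neighbour C6 carries the amino group and the methyl carbon C3. The products are the enamine `C/[CH:2]=[CH:6]/N` and acetaldehyde `O=[CH:8][CH3:3]`. Reading one side against the other, C6-C3 breaks, C2-C8 breaks, C3-C8 forms, and C6-C2 rises to a double bond. The reacting atoms C2, C6, C3 and C8 close a ring of four atoms at the transition state.

The forecaster pictured a methyl group that travels from C6 to C8 with its bonding pair, and it reasoned that the electrons of C2-C8 would become the new double bond. A shift of this kind was expected to be demanding, since the forecaster thought that a saturated carbon would have to bridge two centres through an awkward geometry with poor orbital overlap. The forecaster reasoned that the lone pair of the amino group could ease the electron deficiency at C6, and it thought that the carbonyl oxygen could take up electron density as C3 arrives. These aids were expected to reduce the cost only somewhat, so the barrier should remain that of a reorganisation of two carbon-carbon single bonds. For the geometry, the migrating methyl was expected to sit roughly midway between its old and its new partner. Both partial bonds should then be stretched beyond a normal single bond. The forecaster guessed the breaking bond to be slightly the shorter of the two, since it thought that bond breaking usually runs a little ahead, but this reasoning is mistaken, as running ahead would lengthen that bond rather than shorten it. With the two partial bonds alike and C2-C8 also only partly cleaved, the transition state was expected to be central.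

The geometry comes before the energy. The optimised saddle point, which has a single imaginary frequency of 566i cm-1, shows a C3-C8 distance of 1.95 Å at the transition state, on the way to a C3-C8 distance of 1.51 Å at the product end of the path. The blind forecast of 2.10 Å for C3-C8 at the transition state was 0.15 Å too long, which counts as a hit. The methyl carbon starts from a C6-C3 distance of 1.53 Å at the reactant end of the path, and the saddle point has a C6-C3 distance of 2.35 Å at the transition state. For this breaking bond, the forecast of 2.05 Å for C6-C3 was 0.30 Å too short. The guess that the breaking bond would be the shorter of the two did not hold, as the migrating methyl sits nearer to C8 than to C6. The third bond of the ring goes from a C2-C8 distance of 1.52 Å at the reactant end of the path to a C2-C8 distance of 1.59 Å at the transition state.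

How far has each bond come? In what follows, the bond orders are of Wiberg's kind, in the IAO basis and the charges are IAO charges, at B3LYP-D3(BJ)/def2-SVP. C3-C8 has made 54% of its change in bond order at the transition state, and C6-C3 has made 76% of its change in bond order. C2-C8 has made 15% of its change in bond order. Over the set, the three forming and breaking bonds have made 48% of their change in bond order on average. On the position along the path, the blind forecast that the transition state would be central holds: this is a central transition state.

The energy remains. As to convention, what follows is electronic energy at ωB97M-V/def2-TZVP on geometries from B3LYP-D3(BJ)/def2-SVP in the gas phase wherever nothing else is named, with each barrier counted from the minimum at the reactant end of the path. The products lie at a reaction energy of 17.1 kcal/mol in electronic energy between the minima at the two ends of the path at ωB97M-V/def2-TZVP//B3LYP-D3(BJ)/def2-SVP in the gas phase. The climb to the four-membered saddle point comes out as a 74.0 kcal/mol barrier in electronic energy above the minimum at the reactant end of the path at ωB97M-V/def2-TZVP//B3LYP-D3(BJ)/def2-SVP in the gas phase. The blind forecast of 60.0 kcal/mol for the barrier in electronic energy above the minimum at the reactant end of the path at ωB97M-V/def2-TZVP//B3LYP-D3(BJ)/def2-SVP in the gas phase was 14.0 kcal/mol too low.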